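What happens at the labelled atoms in the step `C[N:6]([C:4](c1ccc([N+](=O)[O-])cc1)=[O:8])[SiH:7](C)C>>C/[N:6]=[C:4](\c1ccc([N+](=O)[O-])cc1)[O:8][SiH:7](C)C`, and what barrier does it carry?

In the reactant, N6 carries three groups: a methyl group, the silyl group through Si7, and the carbonyl carbon C4. Si7 bears one hydrogen and two methyl groups besides N6. C4 bears O8 by a double bond, N6 by a single bond, and a benzene ring with a nitro group para to C4. O8 is bonded to C4 alone. The reactant is an amide whose nitrogen holds silicon in place of a hydrogen. The step drawn here, read from left to right, is a 1,3-shift of a silyl group from nitrogen to oxygen.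

Si7 starts on N6 and ends on O8, two atoms that are both bonded to C4 and not to each other. The step has one molecule on each side, and the two are isomers. Four bonds change. The Si7-N6 bond breaks. The Si7-O8 bond forms, N6-C4 rises to a double bond, and C4-O8 drops to a single bond. In the product N6 bears just the methyl group and C4, and O8 bears C4 and Si7. Across the new double bond, as drawn, the methyl group on N6 and the ring on C4 stand on the same side. Si7 keeps its hydrogen and its two methyl groups throughout. The ring and its nitro group stay on C4, and the nitro group holds the only formal charges on either side.

Counted from the reactant at its lowest located minimum: electronic energies, gas phase, geometries from B3LYP-D3(BJ)/def2-SVP throughout. From B3LYP-D3(BJ)/def2-SVP to B3LYP-D3(BJ)/def2-TZVP this step's barrier goes from 15.1 kcal/mol to 15.0 kcal/mol: by -0.1 kcal/mol. For that change the class's median is -0.5 kcal/mol over 77 steps computed alike; eight of ten lie between -0.9 kcal/mol and -0.1 kcal/mol; this step lies at the upper edge of that span. In eight of ten or more of these steps the class's median, added to the barrier at B3LYP-D3(BJ)/def2-SVP, gave the barrier at B3LYP-D3(BJ)/def2-TZVP to within 0.4 kcal/mol: on a next step of the class computed alike allow for that much. Held against this step: the sum, 14.6 kcal/mol, lies 0.4 kcal/mol from the barrier at B3LYP-D3(BJ)/def2-TZVP, 15.0 kcal/mol: inside the allowance.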